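`COC(OC)[C@:8]1(F)[CH:5]=[CH:2][C:7]1=O`

Change the group on C8 of a fluorinated four-membered ring ketone: what happens to the height of the barrier for opening that ring? Take the dimethoxymethyl member as the model. Here `COC(OC)[C@]1(F)C=CC1=O` goes to `COC(OC)/C(F)=C\C=C=O`, with the atoms labelled as in `COC(OC)[C@:8]1(F)[CH:5]=[CH:2][C:7]1=O>>COC(OC)/[C:8](F)=[CH:5]\[CH:2]=[C:7]=O`. All six members of the series make this same change.

The ring ketone has its carbonyl at C7, a carbon-carbon double bond between C2 and C5, and at C8 a fluorine and the group that varies. On opening, C7-C8 breaks and the ring is gone. C7-C2 rises to a double bond, which gives the ketene end of the chain. C5-C8 rises to a double bond as well, and C2-C5 drops to a single bond. The fluorine stays on C8 in every product as drawn.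

What differs sits on C8 alone, on one of the two carbons of the bond that breaks. As drawn, the six groups fall into three pairs. In the ethyl and (methoxycarbonyl)methyl members a methylene carbon is bonded to C8, and it carries a methyl group in the one and an ester group in the other. In the 3-pyridyl and 4-pyridyl members a pyridine ring is bonded to C8 through a ring carbon, and the two differ in where the ring nitrogen stands relative to that carbon. In the dimethoxymethyl and trifluoromethyl members the carbon on C8 bears two methoxy oxygens and a hydrogen in the one, three fluorines in the other.

A practical chemist has three things to ask here. How high is each barrier? How far has the ring opened at the transition state? And which other quantity changes along with the barrier from member to member?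

Start with the height. What follows is electronic energy at ωB97M-V/def2-TZVP on geometries from B3LYP-D3(BJ)/def2-SVP in the gas phase wherever nothing else is named, with each barrier counted from the reactant at its lowest located minimum. The six ring openings line up in rising order of the barrier in electronic energy above the reactant at its lowest located minimum at ωB97M-V/def2-TZVP//B3LYP-D3(BJ)/def2-SVP in the gas phase: the 4-pyridyl member, 25.9 kcal/mol, and the trifluoromethyl member, 26.4 kcal/mol, and the 3-pyridyl member, 26.7 kcal/mol, about the same; the dimethoxymethyl member, 28.0 kcal/mol, and the ethyl member, 28.7 kcal/mol, about the same; the (methoxycarbonyl)methyl member, 30.3 kcal/mol. Across the series the calculation has a range of 4.4 kcal/mol between the lowest and the highest value of the barrier in electronic energy above the reactant at its lowest located minimum at ωB97M-V/def2-TZVP//B3LYP-D3(BJ)/def2-SVP in the gas phase in the series. Beside it stands a range of 5.2 kcal/mol between the lowest and the highest value of the barrier in electronic energy above the reactant at its lowest located minimum at B3LYP-D3(BJ)/def2-SVP in the gas phase in the series.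

A word on terms comes in here: by bond order is meant the Wiberg bond order in the IAO basis, by charge the IAO charge, at B3LYP-D3(BJ)/def2-SVP.

Now the breaking bond, pair by pair. The two members with a methylene carbon on C8 show C7-C8 at 2.10 Å at the transition state of the ethyl member and C7-C8 at 2.12 Å at the transition state of the (methoxycarbonyl)methyl member. In the calculation, the transition state of the ethyl member is central, and the transition state of the (methoxycarbonyl)methyl member is central. The two pyridyl members show C7-C8 at 2.12 Å at the transition state of the 3-pyridyl member and C7-C8 at 2.13 Å at the transition state of the 4-pyridyl member. For these two, the transition state of the 3-pyridyl member is late, and the transition state of the 4-pyridyl member is late. The remaining pair shows C7-C8 at 2.15 Å at the transition state of the dimethoxymethyl member and C7-C8 at 2.17 Å at the transition state of the trifluoromethyl member. Here too the optimised structures give a clear position: the transition state of the dimethoxymethyl member is late, and the transition state of the trifluoromethyl member is late.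

C8 is the ring carbon that bears the varied group, and its charge is the next thing to read. Across the members the values run in rising order of the charge on C8 at the transition state: the trifluoromethyl member, 0.13 e; the dimethoxymethyl member, 0.17 e; the 4-pyridyl member, 0.20 e, and the (methoxycarbonyl)methyl member, 0.21 e, and the 3-pyridyl member, 0.21 e, and the ethyl member, 0.22 e, about the same. Does the charge on C8 at the transition state go along with the barrier here?

Among the six members, in four of the six pairs that differ in both, the lower barrier in electronic energy above the reactant at its lowest located minimum at ωB97M-V/def2-TZVP//B3LYP-D3(BJ)/def2-SVP in the gas phase goes with the less positive charge on C8 at the transition state, in the other two with the more positive: the two do not go one way together; in five further pairs the barrier differs though that charge does not.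

Now the reaction energies. The two pyridyl members come with a reaction energy of -4.5 kcal/mol in electronic energy between the separate, relaxed molecules of the two sides at ωB97M-V/def2-TZVP//B3LYP-D3(BJ)/def2-SVP in the gas phase for the 3-pyridyl member and a reaction energy of -4.2 kcal/mol in electronic energy between the separate, relaxed molecules of the two sides at ωB97M-V/def2-TZVP//B3LYP-D3(BJ)/def2-SVP in the gas phase for the 4-pyridyl member. The two members with a methylene carbon on C8 come with a reaction energy of -2.9 kcal/mol in electronic energy between the separate, relaxed molecules of the two sides at ωB97M-V/def2-TZVP//B3LYP-D3(BJ)/def2-SVP in the gas phase for the ethyl member and a reaction energy of -1.6 kcal/mol in electronic energy between the separate, relaxed molecules of the two sides at ωB97M-V/def2-TZVP//B3LYP-D3(BJ)/def2-SVP in the gas phase for the (methoxycarbonyl)methyl member. The remaining pair comes with a reaction energy of -2.5 kcal/mol in electronic energy between the separate, relaxed molecules of the two sides at ωB97M-V/def2-TZVP//B3LYP-D3(BJ)/def2-SVP in the gas phase for the dimethoxymethyl member and a reaction energy of -2.3 kcal/mol in electronic energy between the separate, relaxed molecules of the two sides at ωB97M-V/def2-TZVP//B3LYP-D3(BJ)/def2-SVP in the gas phase for the trifluoromethyl member. Does the reaction energy go along with the barrier here?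

Among the six members, in every pair that differs in both, the lower barrier in electronic energy above the reactant at its lowest located minimum at ωB97M-V/def2-TZVP//B3LYP-D3(BJ)/def2-SVP in the gas phase goes with the lower reaction energy between the separate, relaxed molecules of the two sides; in four further pairs the barrier differs though the reaction energy does not.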